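`c1cc([C:2]([C:1]2=[C:9]([CH3:5])CCCC2)=[O:7])co1`

At the reactant end of the path, H5 is one of the three hydrogens on the methyl carbon C5, and O7 is the oxygen of the carbonyl group at C2. The reaction as drawn is `c1cc([C:2]([C:1]2=[C:9]([CH3:5])CCCC2)=[O:7])co1>>c1cc(/[C:2](=[C:1]2\CCCC[C:9]2=[CH2:5])[OH:7])co1`.

Read the left side atom by atom. C5 is bonded to C9, C9 to C1 by a double bond, C1 to C2, and C2 to O7 by a double bond. C1 and C9 are both ring atoms. That ring is a six-membered carbocycle. The other ring, a furan, stands on C2 and keeps its drawn bonds on both sides of the arrow.

As drawn, from left to right, this step is a [1,5] sigmatropic shift of hydrogen from a methyl group, cis to the carbonyl group, to the oxygen of an enone or enal, giving a dienol.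

On the right side, the former H5 sits on O7, so H5-O7 forms and H5-C5 breaks. In the same step C5-C9 rises to a double bond, C9-C1 drops to a single bond, C1-C2 rises to a double bond, and C2-O7 drops to a single bond. C9 now carries a methylene end, and C2 carries a hydroxyl group.

Three things are open: where the transition state lies, how high it stands, and how far the changing bonds have come there. The setting, unless another is named: electronic energy, B3LYP-D3(BJ)/def2-SVP, the gas phase, with a barrier measured from the minimum at the reactant end of the path. Bond orders are Wiberg bond orders in the IAO basis and charges are IAO charges.

On the way up, the atoms to watch are H5, C5 and O7. Once 26% of the stretch of the path in which the bonds change lies behind, the electronic energy at B3LYP-D3(BJ)/def2-SVP in the gas phase has come to 17.9 kcal/mol above the minimum at the reactant end of the path; H5-O7 measures 1.53 Å (bond order 0.14), H5-C5 measures 1.14 Å (0.76).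

Where does the transition state lie? 45% of the stretch of the path in which the bonds change lies before the transition state.

How high does that saddle point stand? The calculation assigns it a barrier of 27.3 kcal/mol at B3LYP-D3(BJ)/def2-SVP in the gas phase, in electronic energy, above the minimum at the reactant end of the path. The same saddle point carries a barrier of 32.0 kcal/mol at ωB97M-V/def2-TZVP//B3LYP-D3(BJ)/def2-SVP in the gas phase, in electronic energy, above the minimum at the reactant end of the path.

How far have the two bonds, H5-O7 and H5-C5, changed at the transition state? The two forming and breaking bonds have made 55% of their change in bond order at the transition state, on average: by that measure (under 40% early, over 60% late) it is central; where it lies on the way, in per cent of the stretch, is another measure.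

The path has a single stage.

On the far side of the saddle point, the atoms to watch are again H5, C5 and O7. Once 99% of the stretch of the path in which the bonds change lies behind, the electronic energy at B3LYP-D3(BJ)/def2-SVP in the gas phase has come to 17.1 kcal/mol above the minimum at the reactant end of the path; H5-O7 measures 0.98 Å (bond order 0.76), H5-C5 measures 1.87 Å (0.08).

The point at 99% of that stretch is not the path's end: its energy stands 3.4 kcal/mol above the minimum at the product end of the path. The step as a whole has a reaction energy of 13.7 kcal/mol at B3LYP-D3(BJ)/def2-SVP in the gas phase, in electronic energy, between the minima at the two ends of the path.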